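The reaction as drawn is `C[C:5]#[N+:8][CH2-:6].C[C:1]#[C:4]c1ccc(C#N)cc1>>C[C:5]1=[N:8][CH2:6][C:4](c2ccc(C#N)cc2)=[C:1]1C`. In the small partner, C5 carries a methyl group, N8 stands between C5 and C6, and C6 is a methylene end. In the other partner, the triple bond runs from C1, which carries a methyl group, to C4, which carries the aryl ring. Two bonds form, C5-C1 and C6-C4. The drawn product holds a five-membered ring.

The one change is the aryl group on C4. Here it is 4-cyanophenyl, with the cyano group para, at the far end of the ring. In the second reaction the partner is `C[C:1]#[C:4]c1c(F)c(F)c(F)c(F)c1F`, a pentafluorophenyl compound with two ortho fluorines beside the ring carbon that is joined to C4. The change therefore stands directly on an atom that receives a new bond.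

The forecaster reasoned that the methylene end would feed electrons into the empty orbital of the triple bond. It reasoned that a better acceptor on that bond would mean a lower barrier. The para cyano group should pull electrons through the ring straight out of the triple bond. The fluorines should withdraw mainly by induction, and the forecaster judged that less efficient. The forecaster expected the two ortho fluorines to get in the way of C6 on its approach to C4. It thought that the pentafluorophenyl ring would bind the partner tighter in the starting complex, and that this would add to the apparent barrier. The forecaster concluded that the 4-cyanophenyl member would have the lower barrier, and it guessed a figure for the gap.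

Now the barriers. The level is ωB97M-V/def2-TZVP//B3LYP-D3(BJ)/def2-SVP in the gas phase and the energies are given in electronic energy, unless something else is named; a barrier is counted from the complex of the two partners. The blind forecast that the 4-cyanophenyl member would have the lower barrier does not hold: the barrier in electronic energy above the complex of the two partners at ωB97M-V/def2-TZVP//B3LYP-D3(BJ)/def2-SVP in the gas phase for the 4-cyanophenyl member, 13.0 kcal/mol, is higher than that for the pentafluorophenyl member, 11.0 kcal/mol. In the calculation, the barrier in electronic energy above the complex of the two partners at ωB97M-V/def2-TZVP//B3LYP-D3(BJ)/def2-SVP in the gas phase of the 4-cyanophenyl member lies 2.0 kcal/mol above that of the pentafluorophenyl member. The blind forecast of 2.0 kcal/mol for the gap by which the 4-cyanophenyl member would lie below the other, both barriers taken in electronic energy above the complex of the two partners at ωB97M-V/def2-TZVP//B3LYP-D3(BJ)/def2-SVP in the gas phase, came out 4.0 kcal/mol too large.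

Now to the transition states. The changed group stands on C4. The bond to look at next is C6-C4. The optimised structures have C6-C4 at 2.67 Å at the transition state of the 4-cyanophenyl member, beside C6-C4 at 2.64 Å at the transition state of the pentafluorophenyl member. The other new bond is C5-C1. The calculation places C5-C1 at 2.31 Å at the transition state of the 4-cyanophenyl member, beside C5-C1 at 2.34 Å at the transition state of the pentafluorophenyl member. The transition state is early in both members.

Charges come next. Charges are IAO charges and bond orders are Wiberg bond orders in the IAO basis, at B3LYP-D3(BJ)/def2-SVP. The carbon that carries the methyl group on the triple bond holds -0.03 e on C1 at the transition state of the 4-cyanophenyl member, beside -0.01 e on C1 at the transition state of the pentafluorophenyl member. The two members are about the same in the charge on C5, the charge on C6 and the charge on C4, all at the transition state.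

Now the far end of the step. The reaction energy in electronic energy between the minima at the two ends of the path at ωB97M-V/def2-TZVP//B3LYP-D3(BJ)/def2-SVP in the gas phase for the pentafluorophenyl member, -92.6 kcal/mol, is lower than that for the 4-cyanophenyl member, -90.1 kcal/mol.

A second pair of barrier numbers closes the comparison. One member comes to a barrier of 11.0 kcal/mol in electronic energy above the complex of the two partners at B3LYP-D3(BJ)/def2-SVP in the gas phase for the 4-cyanophenyl member. The other comes to a barrier of 9.7 kcal/mol in electronic energy above the complex of the two partners at B3LYP-D3(BJ)/def2-SVP in the gas phase for the pentafluorophenyl member.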